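Notes to self on one fork. One molecule is `CC(C)(C)[C:6]#[N+:5][N-:3]C`: a chain of C6, N5 and N3, with a tert-butyl group on C6 and a methyl group on N3. N5 sits in the middle, carries no group and has the formal plus charge, while N3 has the formal minus charge. Its partner is `O=C[CH:8]=[CH2:4]`: C4 is a bare methylene end, and C8 next to it carries the aldehyde group.

The two ends of the chain have to bond to the two ends of the double bond, and that can be done in two ways. On the substituted carbon at nitrogen path, `CC(C)(C)[C:6]#[N+:5][N-:3]C.O=C[CH:8]=[CH2:4]>>CC(C)(C)[C:6]1=[N:5][N:3](C)[C@H:8](C=O)[CH2:4]1`, C6-C4 and N3-C8 form, and the aldehyde-bearing carbon ends up bonded to N3. On the substituted carbon at carbon path, `CC(C)(C)[C:6]#[N+:5][N-:3]C.O=C[CH:8]=[CH2:4]>>CC(C)(C)[C:6]1=[N:5][N:3](C)[CH2:4][C@@H:8]1C=O`, C6-C8 and N3-C4 form, and the aldehyde-bearing carbon ends up bonded to C6. On either path C4-C8 drops to a single bond, C6-N5 drops from a triple to a double bond and a ring of five atoms closes.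

The forecaster reasoned that C6 would be the nucleophilic end of the chain. The forecaster judged that C4 would be the most electrophilic carbon of the double bond. It argued that bonding C6 to C4 should give the transition state its best electronic stabilization. The forecaster thought that the tert-butyl group would sit more comfortably over the bare C4 than over C8, and that the small methyl group on N3 would tolerate the aldehyde-bearing C8. The forecaster expected that the substituted carbon at nitrogen path would have the lower barrier, and that the other path would lie above it by a definite gap.

Now the energies: unless something else is named, barriers are counted from the separated molecules and given in electronic energy, in the gas phase, at ωB97M-V/def2-TZVP//B3LYP-D3(BJ)/def2-SVP. On the order of the two barriers, the blind forecast that the substituted carbon at nitrogen path would have the lower barrier does not hold: the barrier in electronic energy above the separated molecules at ωB97M-V/def2-TZVP//B3LYP-D3(BJ)/def2-SVP in the gas phase on the substituted carbon at nitrogen path, -0.5 kcal/mol, is higher than that on the substituted carbon at carbon path, -2.0 kcal/mol. The blind forecast of 2.5 kcal/mol for the gap by which the substituted carbon at nitrogen path would lie below the other, both barriers taken in electronic energy above the separated molecules at ωB97M-V/def2-TZVP//B3LYP-D3(BJ)/def2-SVP in the gas phase, came out 4.0 kcal/mol too large. The substituted carbon at carbon path is favoured over the substituted carbon at nitrogen path, of the paths computed, and the barrier in electronic energy above the separated molecules at ωB97M-V/def2-TZVP//B3LYP-D3(BJ)/def2-SVP in the gas phase of the substituted carbon at carbon path lies 1.5 kcal/mol below that of the substituted carbon at nitrogen path. A second pair of barriers comes from the geometry calculation itself: the barrier in electronic energy above the separated molecules at B3LYP-D3(BJ)/def2-SVP in the gas phase on the substituted carbon at nitrogen path, -5.2 kcal/mol, is higher than that on the substituted carbon at carbon path, -6.6 kcal/mol. The products come next: the reaction energy in electronic energy between the separate, relaxed molecules of the two sides at ωB97M-V/def2-TZVP//B3LYP-D3(BJ)/def2-SVP in the gas phase on the substituted carbon at carbon path, -67.6 kcal/mol, is higher than that on the substituted carbon at nitrogen path, -69.1 kcal/mol.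

Next, the two transition states. By bond order is meant the Wiberg bond order in the IAO basis, by charge the IAO charge, at B3LYP-D3(BJ)/def2-SVP. In both transition states the reacting atoms form a ring of five atoms, and the carbonyl group on C8 is s-trans. The transition state is early in both paths. Beyond that, the two paths are about the same in the mean share of their change in bond order that the two forming bonds have made and the charge on N3, all at the transition state.

The paths part on synchronicity: the synchronicity at the transition state of the substituted carbon at nitrogen path, 0.68, is smaller than that at the transition state of the substituted carbon at carbon path, 0.76. Charges on the alkene carbons come to -0.26 e on C4 at the transition state of the substituted carbon at nitrogen path and -0.20 e on C8. On the other path they come to -0.23 e on C8 at the transition state of the substituted carbon at carbon path and -0.23 e on C4. The tert-butyl carbon is next: the charge on C6 at the transition state of the substituted carbon at nitrogen path, 0.01 e, is more negative than that at the transition state of the substituted carbon at carbon path, 0.06 e.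

Does the charge on C6 at the transition state go along with the barrier here?

In this pair the lower barrier in electronic energy above the separated molecules at ωB97M-V/def2-TZVP//B3LYP-D3(BJ)/def2-SVP in the gas phase goes with the more positive charge on C6 at the transition state.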